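Let us start with what is drawn on the board. The first molecule is `Br[C:9]#[N+:2][O-:1]`: a chain of three reacting atoms, O1, N2 and C9, with a bromine on C9, a formal negative charge on O1 and a formal positive charge on N2. The second is `CC(=O)O[CH:6]=[C:7](C)C`: C6 carries the acetoxy group and one hydrogen, C7 carries two methyl groups. In the product `CC(=O)O[C@H:6]1[C:9](Br)=[N:2][O:1][C:7]1(C)C` the bonds C9-C6 and O1-C7 are new bonds, and a ring of five atoms has closed. C9-N2 drops to a double bond. C6-C7 drops to a single bond.

What would one expect before any number? The forecaster reasoned that the acetoxy group would help this pairing of atoms less than the opposite one. It thought that the bromine would make the three-atom partner electrophilic, and that this would bring the barrier down. The forecaster expected the threefold substitution of the alkene to push the barrier up again. For the reaction energy the forecaster argued that trading pi bonds for two sigma bonds should release much energy. It thought that the two methyl groups on the ring carbon would trim that gain, and that the lost conjugation of the enol oxygen would trim it too.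

Now we need a convention: barriers are counted from the separated molecules; unless something else is named they are given in electronic energy, in the gas phase, at ωB97M-V/def2-TZVP//B3LYP-D3(BJ)/def2-SVP. For this saddle point we write down an 11.9 kcal/mol barrier in electronic energy above the separated molecules at ωB97M-V/def2-TZVP//B3LYP-D3(BJ)/def2-SVP in the gas phase. The blind forecast of 12.5 kcal/mol for the barrier in electronic energy above the separated molecules at ωB97M-V/def2-TZVP//B3LYP-D3(BJ)/def2-SVP in the gas phase came out 0.6 kcal/mol too high, which counts as a hit. On to the energy of the whole step, where the calculation finds a -59.7 kcal/mol reaction energy in electronic energy between the separate, relaxed molecules of the two sides at ωB97M-V/def2-TZVP//B3LYP-D3(BJ)/def2-SVP in the gas phase. As for that quantity, the blind forecast of -43.0 kcal/mol for the reaction energy in electronic energy between the separate, relaxed molecules of the two sides at ωB97M-V/def2-TZVP//B3LYP-D3(BJ)/def2-SVP in the gas phase came out 16.7 kcal/mol too high.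

From where do we count? The two partners form a complex on the way in, and from there we get a 17.5 kcal/mol barrier in electronic energy above the complex of the two partners at ωB97M-V/def2-TZVP//B3LYP-D3(BJ)/def2-SVP in the gas phase. At the geometry's own level, counted from the complex of the two partners the barrier in electronic energy at B3LYP-D3(BJ)/def2-SVP in the gas phase is 7.9 kcal/mol higher than counted from the separated molecules. Keep basis-set superposition in mind: with a double-zeta basis, partners that sit close use each other's basis functions, so the complex and the saddle point both come out a few kcal/mol too low relative to the separated molecules.

Next we vary the level: keeping the structures of the saddle point and of the minima on both sides as B3LYP-D3(BJ)/def2-SVP gave them, the barrier in electronic energy above the separated molecules in the gas phase is 6.6 kcal/mol at B3LYP-D3(BJ)/def2-SVP, 12.3 kcal/mol at B3LYP/6-31G(d), 15.4 kcal/mol at M06-2X/def2-TZVP and 11.9 kcal/mol at ωB97M-V/def2-TZVP. Written as shifts, set against B3LYP-D3(BJ)/def2-SVP, B3LYP/6-31G(d)//B3LYP-D3(BJ)/def2-SVP raises the barrier, counted from the separated molecules, by 5.7 kcal/mol, both in electronic energy in the gas phase. Likewise, set against B3LYP-D3(BJ)/def2-SVP, M06-2X/def2-TZVP//B3LYP-D3(BJ)/def2-SVP raises the barrier, counted from the separated molecules, by 8.8 kcal/mol, both in electronic energy in the gas phase.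

The media come at the end. For toluene, going from the gas phase to a conductor-like polarizable continuum model of toluene at B3LYP-D3(BJ)/def2-SVP, in electronic energy, moves the barrier, counted from the separated molecules, by 1.0 kcal/mol, which counts as about the same, and going from the gas phase to the SMD (solvation model based on density) continuum model of toluene at B3LYP-D3(BJ)/def2-SVP, in electronic energy, moves the barrier, counted from the separated molecules, by 0.8 kcal/mol, which counts as about the same. For acetonitrile, going from the gas phase to a conductor-like polarizable continuum model of acetonitrile at B3LYP-D3(BJ)/def2-SVP, in electronic energy, raises the barrier, counted from the separated molecules, by 1.8 kcal/mol. With the other model of that medium, going from the gas phase to the SMD (solvation model based on density) continuum model of acetonitrile at B3LYP-D3(BJ)/def2-SVP, in electronic energy, moves the barrier, counted from the separated molecules, by 0.7 kcal/mol, which counts as about the same.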